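In `c1cc([C:2]#[CH:1])co1.C[S:9][OH:8]>>C[S@@:9](/[CH:1]=[CH:2]/c1ccoc1)=[O:8]` I have to make C2-H8 and C1-S9, and I have to break O8-H8. The step drawn here, read from left to right, is a syn addition of a sulfenic acid to an alkyne over five centres, giving the vinyl sulfoxide. Partner A is `[CH:1]#[C:2]c1ccoc1`, which bears C1 and C2, and partner B is `C[S:9][OH:8]`, which bears H8, O8 and S9.

Let me fix the neighbours. C2 carries the furan ring. C1 carries its own hydrogen and nothing else. S9 carries a methyl group and O8. H8 sits on O8. So H8 has to travel from O8 to C2, and S9 has to reach C1. The triple bond C2-C1 is drawn as a double bond in the product, and so is the single bond O8-S9. That puts five atoms in play: C1, C2, H8, O8 and S9.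

Several things are open. Does all of this happen in a single passage over one saddle point? How far has each bond come there? Which partner gives electrons? How high is the climb, and where does the step end? I take them in turn.

I begin with the path itself. The path has a single stage. The saddle point has a single imaginary frequency of 624i cm-1. Which atoms carry that motion? Of the stretching of the three forming and breaking bonds in the imaginary mode, C2-H8 makes up 60%, and of the stretching of the three forming and breaking bonds in the imaginary mode, O8-H8 makes up 37%. Of the stretching of the three forming and breaking bonds in the imaginary mode, C1-S9 makes up 3%.

Now the geometry. On the reactant side I have O8-H8 measuring 0.97 Å at the reactant end of the path. The transition state has 1.50 Å for C2-H8 and 2.32 Å for C1-S9 and 1.13 Å for O8-H8 at the transition state. The product side has C2-H8 measuring 1.10 Å at the product end of the path and C1-S9 measuring 1.81 Å.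

I want a measure next. The charges are IAO charges and the bond orders are of Wiberg's kind, in the IAO basis, at B3LYP-D3(BJ)/def2-SVP. How far has each bond come? C2-H8 has covered 33% of the way to its product bond order at the transition state. O8-H8 has covered 34% of the way to its product bond order. C1-S9 has covered 48% of the way to its product bond order. What about the two bonds of the travelling hydrogen? At the transition state, O8-H8 and C2-H8 are about equally far along, and along the path O8-H8 and C2-H8 change together. Where does the saddle point lie between the two ends? The three forming and breaking bonds have made 38% of their change in bond order on average at the transition state, and this is an early transition state.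

Which partner gives electrons? I look at the flow of charge. Partner B has given up 0.20 e of charge at the transition state, and partner A has taken up 0.20 e of charge at the transition state. I check one reacting atom on its own: the path has S9 with a charge of 0.33 e at the reactant end of the path and then S9 with a charge of 0.64 e at the transition state. What do the frontier orbitals say? The gap from the HOMO of partner A to the LUMO of partner B at B3LYP-D3(BJ)/def2-SVP, 6.3 eV, is larger than the gap from the HOMO of partner B to the LUMO of partner A at B3LYP-D3(BJ)/def2-SVP, 5.6 eV.

Now the energies. Unless something else is named, an energy here is a free energy (harmonic, 1 M) at ωB97M-V/def2-TZVP on geometries from B3LYP-D3(BJ)/def2-SVP in the gas phase and a barrier is counted from the complex of the two partners. What does it cost to bend each partner into shape? The electronic distortion energy of partner B at B3LYP-D3(BJ)/def2-SVP in the gas phase, 15.4 kcal/mol, is smaller than that of partner A, 19.0 kcal/mol. Once both are bent, I have an electronic interaction energy of -25.7 kcal/mol between the two distorted partners at the transition state at B3LYP-D3(BJ)/def2-SVP in the gas phase. How high is the climb? The calculation gives a 20.2 kcal/mol barrier at ωB97M-V/def2-TZVP//B3LYP-D3(BJ)/def2-SVP in the gas phase, in free energy (harmonic, 1 M), above the complex of the two partners. Where does the step end? The computed path closes with a -21.7 kcal/mol reaction energy at ωB97M-V/def2-TZVP//B3LYP-D3(BJ)/def2-SVP in the gas phase, in free energy (harmonic, 1 M), between the minima at the two ends of the path.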